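The question: how far does the barrier of the step `C/[CH:8]=[CH:2]/[CH:5]=[CH2:3].COC(=O)OC[CH:9]=[O:6]>>COC(=O)OC[C@@H:9]1[C@H:8](C)[CH:2]=[CH:5][CH2:3][O:6]1` differ from level to level?

The ring of atoms in which the bonds change runs, at the saddle point, through C8, C2, C5, C3, O6 and C9 and closes back on C8: six atoms, and the saddle point is endo. The step drawn here, read from left to right, is a hetero-Diels-Alder reaction of a diene with a heterodienophile. The diene `C/[CH:8]=[CH:2]/[CH:5]=[CH2:3]` has its double bonds at C8-C2 and C5-C3, with the single bond C2-C5 between them. A methyl group stands on C8, and C3 is a methylene end. The heterodienophile `COC(=O)OC[CH:9]=[O:6]` has its double bond at C9-O6, and C9 carries the chain with the carbonate group. Two bonds form: C8-C9 and C3-O6. C2-C5 rises to a double bond. C8-C2, C5-C3 and C9-O6 each drop to a single bond. The product `COC(=O)OC[C@H]1OCC=C[C@H]1C` has a six-membered ring that holds one oxygen atom.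

The saddle point and the minima on both sides were optimised at B3LYP-D3(BJ)/def2-SVP, and each other level is a single point on those geometries. What does going from the geometry's own level to each of the others do to the barrier? How high is the barrier at each level? And what is the reaction energy at each?

Unless something else is named, an energy here is an electronic energy at B3LYP-D3(BJ)/def2-SVP in the gas phase and a barrier is counted from the separated molecules. First the dispersion term: at B3LYP-D3(BJ)/def2-SVP, in electronic energy, the D3(BJ) dispersion term lowers the barrier, counted from the separated molecules, by 10.1 kcal/mol. Among the single points with a new basis set, in electronic energy in the gas phase, the change from B3LYP-D3(BJ)/def2-SVP to M06-2X/def2-TZVP//B3LYP-D3(BJ)/def2-SVP raises the barrier, counted from the separated molecules, by 5.2 kcal/mol. With another functional on that basis set, in electronic energy in the gas phase, the change from B3LYP-D3(BJ)/def2-SVP to ωB97M-V/def2-TZVP//B3LYP-D3(BJ)/def2-SVP raises the barrier, counted from the separated molecules, by 5.7 kcal/mol. With a third functional on that basis set, in electronic energy in the gas phase, the change from B3LYP-D3(BJ)/def2-SVP to ωB97X-D/def2-TZVP//B3LYP-D3(BJ)/def2-SVP raises the barrier, counted from the separated molecules, by 7.1 kcal/mol. Keeping that third functional and changing the basis set, in electronic energy in the gas phase, the change from B3LYP-D3(BJ)/def2-SVP to ωB97X-D/6-311+G(d,p)//B3LYP-D3(BJ)/def2-SVP raises the barrier, counted from the separated molecules, by 5.4 kcal/mol.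

Now the barriers themselves, in the same order. The step starts from a barrier that comes to 17.8 kcal/mol above the separated molecules, in electronic energy at B3LYP-D3(BJ)/def2-SVP in the gas phase. Next stands a barrier that comes to 27.9 kcal/mol above the separated molecules, in electronic energy at B3LYP/def2-SVP//B3LYP-D3(BJ)/def2-SVP in the gas phase. The first of the new basis set's entries is a barrier that comes to 23.0 kcal/mol above the separated molecules, in electronic energy at M06-2X/def2-TZVP//B3LYP-D3(BJ)/def2-SVP in the gas phase. After it comes a barrier that comes to 23.5 kcal/mol above the separated molecules, in electronic energy at ωB97M-V/def2-TZVP//B3LYP-D3(BJ)/def2-SVP in the gas phase. Then the calculation arrives at a barrier that comes to 24.9 kcal/mol above the separated molecules, in electronic energy at ωB97X-D/def2-TZVP//B3LYP-D3(BJ)/def2-SVP in the gas phase. The last entry is a barrier that comes to 23.2 kcal/mol above the separated molecules, in electronic energy at ωB97X-D/6-311+G(d,p)//B3LYP-D3(BJ)/def2-SVP in the gas phase.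

The reaction energies remain, from the two separate reactants to the ring of the product, in that order again. The geometry's own level has a reaction energy that comes to -26.6 kcal/mol between the separate, relaxed molecules of the two sides, in electronic energy at B3LYP-D3(BJ)/def2-SVP in the gas phase. Next stands a reaction energy that comes to -19.0 kcal/mol between the separate, relaxed molecules of the two sides, in electronic energy at B3LYP/def2-SVP//B3LYP-D3(BJ)/def2-SVP in the gas phase. The single points continue with a reaction energy that comes to -28.1 kcal/mol between the separate, relaxed molecules of the two sides, in electronic energy at M06-2X/def2-TZVP//B3LYP-D3(BJ)/def2-SVP in the gas phase. After it comes a reaction energy that comes to -27.7 kcal/mol between the separate, relaxed molecules of the two sides, in electronic energy at ωB97M-V/def2-TZVP//B3LYP-D3(BJ)/def2-SVP in the gas phase. Then the calculation arrives at a reaction energy that comes to -26.0 kcal/mol between the separate, relaxed molecules of the two sides, in electronic energy at ωB97X-D/def2-TZVP//B3LYP-D3(BJ)/def2-SVP in the gas phase. The last entry is a reaction energy that comes to -27.3 kcal/mol between the separate, relaxed molecules of the two sides, in electronic energy at ωB97X-D/6-311+G(d,p)//B3LYP-D3(BJ)/def2-SVP in the gas phase.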